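`C[N:2]=[N+:9]=[N-:6].c1ccc([N:7]=[C:1]=[S:5])cc1`

Read these two reagents the way you read any pair on a page: by what is attached to the atoms that have to react. The azide carries a methyl group on N2. N2 is joined to N9, the central nitrogen with the formal plus charge, and N6 at the other end of the chain has the formal minus charge. The isothiocyanate carries a phenyl ring on N7. N7 is double-bonded to C1, and C1 is double-bonded to S5, which has nothing else attached. C1 has only those two neighbours.

Here is the reaction as drawn, with labels on the reacting atoms: `C[N:2]=[N+:9]=[N-:6].c1ccc([N:7]=[C:1]=[S:5])cc1>>C[n:2]1[n:9][n:6][s:5]/[c:1]1=[N:7]\c1ccccc1`.

Two bonds form, N2-C1 and N6-S5. One end of the azide goes onto the carbon, and the other end goes onto the sulfur. C1-S5 and N2-N9 each drop to a single bond. The product as drawn carries a five-membered ring made of three nitrogens, one sulfur and one carbon. The methyl group stays on N2, which now has C1 as a neighbour, and S5 now has N6 and C1 as its neighbours. The nitrogen with the phenyl ring stays outside the ring, still double-bonded to its carbon.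

As drawn, from left to right, this step is a 1,3-dipolar cycloaddition of an organic azide to an isothiocyanate.

This way round at the carbon-sulfur double bond is one of several ways in which these two partners could add: at either double bond of the isothiocyanate group, and either way round at each; calculation alone does not settle which way such partners take in an experiment.

Energies and bond orders are for the calculation to supply. What follows is electronic energy at B3LYP-D3(BJ)/def2-SVP in the gas phase wherever nothing else is named, with each barrier counted from the complex of the two partners. The bond orders are of Wiberg's kind, in the IAO basis and the charges are IAO charges.

The atoms to watch along the path are N2 and C1 on one side, N6 and S5 on the other. The point at 26% of the stretch of the path in which the bonds change has an electronic energy at B3LYP-D3(BJ)/def2-SVP in the gas phase of 19.9 kcal/mol above the complex of the two partners, with 2.14 Å for N2-C1 (bond order 0.21), 2.91 Å for N6-S5 (0.07).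

Where along that stretch does the transition state sit? The transition state comes at 42% of the stretch of the path in which the bonds change.

How high is it? The calculation gives a 22.3 kcal/mol barrier at B3LYP-D3(BJ)/def2-SVP in the gas phase, in electronic energy, above the complex of the two partners. Right beside it stands a 24.4 kcal/mol barrier at ωB97M-V/def2-TZVP//B3LYP-D3(BJ)/def2-SVP in the gas phase, in electronic energy, above the complex of the two partners.

How far have the bond changes come at that saddle point? Judged by how far the bond changes have come at the transition state, 29% on average (under 40% early, over 60% late), the transition state is early; the per cent of the stretch says where it lies on the way, which is another measure. The path runs in one stage.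

Now back to N2 and C1, and to N6 and S5, on the other side of the transition state. The point at 75% of the stretch of the path in which the bonds change has an electronic energy at B3LYP-D3(BJ)/def2-SVP in the gas phase of 7.5 kcal/mol above the complex of the two partners, with 1.49 Å for N2-C1 (bond order 0.93), 2.28 Å for N6-S5 (0.68). At 75% of that stretch the path is not yet at its end: the energy there lies 17.2 kcal/mol above the minimum at the product end of the path. The step as a whole has a -9.7 kcal/mol reaction energy at B3LYP-D3(BJ)/def2-SVP in the gas phase, in electronic energy, between the minima at the two ends of the path.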